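`CCCC[C:4]#[CH:7].C1CO[BH:6]O1`

The alkyne carries a butyl chain on C4, the inner carbon of the triple bond, while C7 at the end of the chain bears one hydrogen and no other group. In the partner, the boron atom B6 sits in a five-membered ring between two oxygen atoms, and it carries one hydrogen of its own, H6. The step as drawn is `CCCC[C:4]#[CH:7].C1CO[BH:6]O1>>CCCC[C:4](=[CH2:7])[B:6]1OCCO1`. Reading the two sides against each other, B6 ends up on C4, the carbon with the butyl chain, and H6 ends up on C7, which becomes a methylene end. Two bonds form, C4-B6 and C7-H6, and one breaks, B6-H6. C4-C7 is drawn triple on the left and double on the right. The ring around B6 stands intact on both sides, with B6 still bonded to both oxygen atoms.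

The step drawn here, read from left to right, is a hydroboration of an alkyne by a free monomeric borane, boron and hydrogen adding to one side over four centres.

The saddle point and the minima on both sides were optimised at B3LYP-D3(BJ)/def2-SVP in the gas phase, and every other level here is a single point on those structures. How high does the saddle point stand above the complex of the two partners, and how far does that number differ from one level to the next? How much energy separates the minima at the two ends of the path? Unless the sentence names something else, read every energy as electronic energy at B3LYP-D3(BJ)/def2-SVP in the gas phase and every barrier as measured from the complex of the two partners.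

The optimised structures have a barrier of 37.7 kcal/mol in electronic energy above the complex of the two partners at B3LYP-D3(BJ)/def2-SVP in the gas phase. The same calculation yields a reaction energy of -42.7 kcal/mol in electronic energy between the minima at the two ends of the path at B3LYP-D3(BJ)/def2-SVP in the gas phase.

The account then turns to single points at M06-2X/6-31G(d). These structures now carry a barrier of 38.8 kcal/mol in electronic energy above the complex of the two partners at M06-2X/6-31G(d)//B3LYP-D3(BJ)/def2-SVP in the gas phase. Going from B3LYP-D3(BJ)/def2-SVP to M06-2X/6-31G(d)//B3LYP-D3(BJ)/def2-SVP, in electronic energy in the gas phase, raises the barrier, counted from the complex of the two partners, by 1.1 kcal/mol. The same single points yield a reaction energy of -41.3 kcal/mol in electronic energy between the minima at the two ends of the path at M06-2X/6-31G(d)//B3LYP-D3(BJ)/def2-SVP in the gas phase.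

The remaining single points use ωB97M-V/def2-TZVP. Here the step has a barrier of 38.9 kcal/mol in electronic energy above the complex of the two partners at ωB97M-V/def2-TZVP//B3LYP-D3(BJ)/def2-SVP in the gas phase. Going from B3LYP-D3(BJ)/def2-SVP to ωB97M-V/def2-TZVP//B3LYP-D3(BJ)/def2-SVP, in electronic energy in the gas phase, raises the barrier, counted from the complex of the two partners, by 1.2 kcal/mol. For the two ends of the path, these single points yield a reaction energy of -40.8 kcal/mol in electronic energy between the minima at the two ends of the path at ωB97M-V/def2-TZVP//B3LYP-D3(BJ)/def2-SVP in the gas phase.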